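`Fc1cc(F)cc([C:7]([CH:5]=[C:2]=[O:10])=[O:6])c1.C[C:3]#[C:8]C`

A difluorophenyl group, its two fluorine atoms meta to the point of attachment, sits on the carbonyl carbon C7, and a methyl group sits on each of the alkyne carbons C3 and C8 in the reaction `Fc1cc(F)cc([C:7]([CH:5]=[C:2]=[O:10])=[O:6])c1.C[C:3]#[C:8]C>>C[c:3]1[o:6][c:7](-c2cc(F)cc(F)c2)[cH:5][c:2](=[O:10])[c:8]1C`. The step drawn here, read from left to right, is a [4+2] cycloaddition of an alpha-oxoketene with an alkyne to a 4H-pyran-4-one. In `[O:10]=[C:2]=[CH:5][C:7](=[O:6])c1cc(F)cc(F)c1` the four atoms O6, C7, C5 and C2 form an unbroken chain: O6 is the ketone oxygen on C7, C5 bears the one hydrogen atom of the chain, and C2 is the central ketene carbon, doubly bonded to both C5 and O10 and carrying no hydrogen. The ends of this chain are O6 and C2. In `C[C:3]#[C:8]C` a triple bond joins C3 to C8, and neither carbon bears hydrogen. The two ends of the alkyne carry the same group, so exchanging C3 and C8 leads to the same product. Two bonds form: O6-C3 joins the ketone oxygen to one alkyne carbon, and C2-C8 joins the ketene carbon to the other. Within the chain, O6-C7 drops to a single bond, C7-C5 rises to a double bond, and C5-C2 drops to a single bond. C3-C8 drops to a double bond. New in `C[c:3]1[o:6][c:7](-c2cc(F)cc(F)c2)[cH:5][c:2](=[O:10])[c:8]1C` is a six-membered ring of five carbons and one oxygen. The ring oxygen O6 now bridges C3 and C7, C2 bears O10 as a ring ketone between C5 and C8, C7 keeps its difluorophenyl group, C5 its hydrogen atom, and C3 and C8 their methyl groups. Counted from the separated molecules: electronic energies, gas phase, geometries from B3LYP-D3(BJ)/def2-SVP throughout. +7.5 kcal/mol: by so much this step's barrier moves from B3LYP-D3(BJ)/def2-SVP, 12.6 kcal/mol, to ωB97M-V/def2-TZVP, 20.1 kcal/mol. Over 127 steps of the class, computed alike, that change has a median of +7.4 kcal/mol; its middle eight tenths run from +6.1 kcal/mol to +8.2 kcal/mol: this step lies inside that span. For a next step of this class computed alike: add the class's median to the barrier at B3LYP-D3(BJ)/def2-SVP and allow for 1.3 kcal/mol: in eight of ten or more of these steps the sum lay that near the barrier at ωB97M-V/def2-TZVP. On this step itself 12.6 kcal/mol with the median added gives 20.0 kcal/mol, 0.1 kcal/mol from the 20.1 kcal/mol at ωB97M-V/def2-TZVP: within that allowance; with nothing added the two barriers lie 7.5 kcal/mol apart; this step is one of the 127 steps counted.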